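Which bonds have to be made and broken in `O=[C:9]=[CH:1]/[CH:5]=[C:8](/C1CCCC1)[CH:4]=[CH2:7]>>O=[C:9]1[CH2:7][CH:4]=[C:8](C2CCCC2)[CH:5]=[CH:1]1`? One bond has to be made, C9-C7, and none is broken. The step drawn here, read from left to right, is a six-electron ring closure of a dienylketene to a cyclohexa-2,4-dienone.

What does the open chain carry? Its six carbons run C9, C1, C5, C8, C4, C7. C9 is the ketene carbon, double-bonded to oxygen and to C1. C1 and C5 each bear one hydrogen, and C5 is double-bonded to C8. C8 bears the cyclopentyl group and is singly bonded to C4. C4 bears one hydrogen and is double-bonded to C7, a methylene end.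

What becomes of the bonds along the chain as drawn? C9-C1 drops to a single bond, C5-C8 drops to a single bond, and C4-C7 drops to a single bond. C1-C5 rises to a double bond, and C8-C4 rises to a double bond.

What is new in the product? The product `O=[C:9]1[CH:1]=[CH:5][C:8](C2CCCC2)=[CH:4][CH2:7]1` has a six-membered carbon ring, closed by the new bond C9-C7. C9 is now a ring carbonyl carbon, and C7 is a ring methylene carbon bearing two hydrogens.

Geometries from B3LYP-D3(BJ)/def2-SVP; on them electronic energies in the gas phase, barriers from the reactant at its lowest located minimum. Between B3LYP/def2-SVP and B3LYP-D3(BJ)/def2-SVP this step's barrier moves by -0.7 kcal/mol: from 10.1 kcal/mol to 9.4 kcal/mol. The 115 steps of its class computed alike show -2.0 kcal/mol in the median for that change, eight of ten between -3.6 kcal/mol and -1.0 kcal/mol: this step lies over the upper end of that span. The barrier at B3LYP-D3(BJ)/def2-SVP of a next step computed alike is estimated by its barrier at B3LYP/def2-SVP with the class's median added, give or take 1.6 kcal/mol: eight of ten or more of the counted steps lay inside. This step's own barriers, 10.1 kcal/mol at B3LYP/def2-SVP and 9.4 kcal/mol at B3LYP-D3(BJ)/def2-SVP, differ by 0.7 kcal/mol; adding the median gives 8.1 kcal/mol and leaves 1.3 kcal/mol: within the allowance; on this step the median added makes the miss larger, not smaller; the allowance is the greater distance from the median to an end of the span, so a step past the end nearer the median may still lie within it. This step is one of the 115 steps counted.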